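Before any number existed, the forecaster had the drawn structures, the bonds that change, the level and the medium in front of it; it had no computed result of any kind. The step it faced is `Clc1ccccc1C[S:8][O:4][CH2:3][C:7]#[CH:9]>>Clc1ccccc1C[S@@:8]([CH:9]=[C:7]=[CH2:3])=[O:4]`. The step drawn here, read from left to right, is a [2,3]-sigmatropic rearrangement of a propargylic sulfenate to an allenyl sulfoxide.

The structures can be read directly. On the left, S8 carries the ortho-chlorobenzyl group and is bonded to O4. O4 is bonded to the methylene carbon C3, C3 to the alkyne carbon C7, and C7 to the terminal carbon C9. On the right, S8 carries the ortho-chlorobenzyl group, a double bond to O4 and a single bond to C9, and C9, C7 and C3 form an allene. C9-S8 forms, C3-O4 breaks, O4-S8 rises to a double bond, C9-C7 drops from a triple to a double bond and C7-C3 gains double-bond character.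

The forecaster pictured the sulfur lone pair reaching toward C9 as C3-O4 lengthened. The forecaster reasoned that the alkyne was a poor acceptor, and it expected this to push the barrier up. The forecaster argued that a weak sulfur-oxygen single bond would give way to a strong sulfinyl bond. The forecaster concluded from these two effects on one figure for the free-energy barrier. The forecaster reasoned that sulfur bonds were long, so C9-S8 should stay well above its final length at the transition state. C3-O4 should by then be stretched from its normal single-bond length. The forecaster thought bond-making and bond-breaking would be about equally advanced, and it judged the transition state to be central.

The energies come next. The level is ωB97M-V/def2-TZVP//B3LYP-D3(BJ)/def2-SVP in the gas phase and the energies are given in free energy (low modes after Grimme, 1 M), unless something else is named; a barrier is counted from the reactant at its lowest located minimum. For the step as a whole, the calculation arrives at a reaction energy of -6.0 kcal/mol in free energy (low modes after Grimme, 1 M) between the separate, relaxed molecules of the two sides at ωB97M-V/def2-TZVP//B3LYP-D3(BJ)/def2-SVP in the gas phase. The climb to the saddle point comes out as a barrier of 22.4 kcal/mol in free energy (low modes after Grimme, 1 M) above the reactant at its lowest located minimum at ωB97M-V/def2-TZVP//B3LYP-D3(BJ)/def2-SVP in the gas phase. The blind forecast of 21.0 kcal/mol for the barrier in free energy (low modes after Grimme, 1 M) above the reactant at its lowest located minimum at ωB97M-V/def2-TZVP//B3LYP-D3(BJ)/def2-SVP in the gas phase came out 1.4 kcal/mol too low, which counts as a hit. The path has a single stage.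

The saddle point holds S8, O4, C3, C7 and C9 in a ring of five atoms. For the forming bond, the optimised structures have C9-S8 at 1.83 Å at the product end of the path, against C9-S8 at 2.37 Å at the transition state. The forecast of 2.35 Å for C9-S8 came out 0.02 Å too short, which counts as a hit. For the breaking bond, the computed path has C3-O4 at 1.43 Å at the reactant end of the path, against C3-O4 at 1.90 Å at the transition state. The forecast of 1.95 Å for C3-O4 came out 0.05 Å too long, which counts as a hit.

The look of the transition state calls for bond orders and charges, and the charges are IAO charges and the bond orders are of Wiberg's kind, in the IAO basis, at B3LYP-D3(BJ)/def2-SVP. The two bonds drawn as forming and breaking stand at a C9-S8 bond order of 0.37 at the transition state and a C3-O4 bond order of 0.47. The remaining links of the ring carry a C7-C3 bond order of 1.41, an O4-S8 bond order of 1.13 and a C9-C7 bond order of 2.40. The sulfur atom shows 0.33 e on S8 at the reactant end of the path, against 0.65 e on S8 at the transition state. The oxygen atom shows -0.50 e on O4 at the reactant end of the path, against -0.65 e on O4 at the transition state. As for how far the bonds have come, C9-S8 has made 44% of its change in bond order, and C3-O4 has made 51% of its change in bond order. The two forming and breaking bonds have made 47% of their change in bond order on average. The blind forecast that the transition state would be central holds: the saddle point is central.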